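How high is the barrier for `C=C[N:3]=[N+:6]=[N-:9].c1cc([C:4]#[CH:1])co1>>C=C[n:3]1[n:6][n:9][c:4](-c2ccoc2)[cH:1]1`, and how strongly does that number depend on the level of theory?

Start with the bonds. Two new bonds have to be made: N3-C1 and N9-C4. N3 carries the vinyl group of the azide `C=C[N:3]=[N+:6]=[N-:9]`, and C1 is the terminal carbon of the alkyne `[CH:1]#[C:4]c1ccoc1`, the one that bears a hydrogen. N9 is the outer end of the azide chain, and C4 is the alkyne carbon that carries the furan ring. Nothing has to break outright. C1-C4 is drawn as a triple bond on the left and as a ring bond on the right, and N3-N6 and N6-N9 each as a double bond on the left and as a ring bond on the right. Walk round the product `C=C[n:3]1[cH:1][c:4](-c2ccoc2)[n:9][n:6]1` and you meet N3, N6, N9, C4 and C1 in a five-membered ring. As drawn, from left to right, this step is a 1,3-dipolar cycloaddition of an azide to an alkyne.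

Now to the calculation. The saddle point and the minima on both sides were optimised at B3LYP-D3(BJ)/def2-SVP in the gas phase. Every other level is a single point on those same structures. That leaves three questions. How high is the barrier at the geometry's own level? What does each other level give on these structures? In which direction, and by how much, does each one differ from the geometry's own level?

For what comes next, unless the sentence names something else, read every energy as electronic energy at B3LYP-D3(BJ)/def2-SVP in the gas phase and every barrier as measured from the separated molecules. To begin with, the step has a barrier of 14.2 kcal/mol above the separated molecules, in electronic energy at B3LYP-D3(BJ)/def2-SVP in the gas phase. The single points come next, one level after another. The first gives a barrier of 18.3 kcal/mol above the separated molecules, in electronic energy at B3LYP/6-31G(d)//B3LYP-D3(BJ)/def2-SVP in the gas phase. The second gives a barrier of 17.4 kcal/mol above the separated molecules, in electronic energy at PBE0-D3(BJ)/def2-TZVP//B3LYP-D3(BJ)/def2-SVP in the gas phase. The third gives a barrier of 20.6 kcal/mol above the separated molecules, in electronic energy at ωB97M-V/def2-TZVP//B3LYP-D3(BJ)/def2-SVP in the gas phase.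

What about the product side of the step? The geometry's own level gives a -71.9 kcal/mol reaction energy between the separate, relaxed molecules of the two sides, in electronic energy at B3LYP-D3(BJ)/def2-SVP in the gas phase. The single points, in the same sequence, give a -68.5 kcal/mol reaction energy between the separate, relaxed molecules of the two sides, in electronic energy at B3LYP/6-31G(d)//B3LYP-D3(BJ)/def2-SVP in the gas phase. Next stands a -75.5 kcal/mol reaction energy between the separate, relaxed molecules of the two sides, in electronic energy at PBE0-D3(BJ)/def2-TZVP//B3LYP-D3(BJ)/def2-SVP in the gas phase. The last of them gives a -72.3 kcal/mol reaction energy between the separate, relaxed molecules of the two sides, in electronic energy at ωB97M-V/def2-TZVP//B3LYP-D3(BJ)/def2-SVP in the gas phase.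

Back to the barrier, for the last question, taking the levels in the same sequence. Going from B3LYP-D3(BJ)/def2-SVP to B3LYP/6-31G(d)//B3LYP-D3(BJ)/def2-SVP, in electronic energy in the gas phase, raises the barrier, counted from the separated molecules, by 4.1 kcal/mol. Turning to the second single point, going from B3LYP-D3(BJ)/def2-SVP to PBE0-D3(BJ)/def2-TZVP//B3LYP-D3(BJ)/def2-SVP, in electronic energy in the gas phase, raises the barrier, counted from the separated molecules, by 3.2 kcal/mol. And for the third, going from B3LYP-D3(BJ)/def2-SVP to ωB97M-V/def2-TZVP//B3LYP-D3(BJ)/def2-SVP, in electronic energy in the gas phase, raises the barrier, counted from the separated molecules, by 6.4 kcal/mol.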